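The step is drawn as `CC(=O)OC[C:9]([C-:4](C#N)[N+:6](C1CC1)=[CH2:7])=[O:5]>>CC(=O)OC[C:9]1=[C:4](C#N)[N:6](C2CC2)[CH2:7][O:5]1`. In the reactant, two neighbouring atoms carry formal charges: C4 is negative and N6 is positive. C4 bears a cyano group and is bonded to N6 and to the carbonyl carbon C9. N6 bears a cyclopropyl group and is joined by a double bond to C7, a methylene end with two hydrogens. C9 holds the carbonyl oxygen O5 by a double bond, and its remaining substituent is an acetoxymethyl group, in which a methylene carbon links C9 to the oxygen of an acetate ester. Along the sequence C7, N6, C4, C9, O5, the methylene end and the carbonyl oxygen are the two termini. As drawn, from left to right, this step is a ring closure of an acyl azomethine ylide to a 4-oxazoline. One bond forms: C7-O5 joins the two termini. N6-C7 drops to a single bond, C9-O5 drops to a single bond, and C4-C9 rises to a double bond. The new five-membered ring of the product contains O5, C7, N6, C4 and C9, and it carries no formal charges. In it, C7 is a methylene carbon between N6 and O5, C9 bears O5 and the acetoxymethyl group, and C4 bears the cyano group and N6. Geometries from B3LYP-D3(BJ)/def2-SVP; on them electronic energies in the gas phase, barriers from the reactant at its lowest located minimum. 6.1 kcal/mol at B3LYP-D3(BJ)/def2-SVP, 7.0 kcal/mol at B3LYP-D3(BJ)/def2-TZVP: this step's barrier moves by +0.9 kcal/mol between the two. The moves of 55 steps computed alike in its class have the median -0.4 kcal/mol; between -1.2 kcal/mol and +0.2 kcal/mol fall eight of ten moves: this step lies over the upper end of that span. In the median the class hardly moves, by -0.4 kcal/mol: what matters is the allowance; the barrier at B3LYP-D3(BJ)/def2-TZVP of a next step computed alike is estimated by its barrier at B3LYP-D3(BJ)/def2-SVP with the class's median added, give or take 0.8 kcal/mol: of the steps counted, eight of ten or more bear that out. Left as it stands, this step's 6.1 kcal/mol at B3LYP-D3(BJ)/def2-SVP lies 0.9 kcal/mol from its barrier at B3LYP-D3(BJ)/def2-TZVP; the median puts the sum at 5.7 kcal/mol, a distance of 1.3 kcal/mol: outside the allowance; on this step the median added makes the miss larger, not smaller. None of the 55 steps counted is this step.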